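`C[C:2]1(C)[NH:8][C:9](=O)[CH2:3]1`

Two bonds have to break: C3-C9 breaks, and C2-N8 breaks. I start from `C[C:2]1(C)[NH:8][C:9](=O)[CH2:3]1`. It is a ring of four atoms as drawn: C2, N8, C9, C3. C2 carries two methyl groups. C9 carries the carbonyl oxygen. N8 carries one hydrogen. C3 is a methylene.

I cut the two bonds named above. What remains joined? C2 stays with C3. N8 stays with C9. So the molecule falls into two fragments. C2-C3 rises to a double bond, which gives `C[C:2](C)=[CH2:3]`. N8-C9 rises to a double bond, which gives `O=[C:9]=[NH:8]`. No new bond forms. I commit to that: one molecule in, two molecules out, in the same step.

At the saddle point the reacting atoms form a ring of four atoms. I note it and move on.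

Now I need energies, and I fix the convention once. Here the level is B3LYP-D3(BJ)/def2-SVP in the gas phase and the energies are given in electronic energy, unless something else is named; a barrier is counted from the minimum at the reactant end of the path. The saddle point and the minima on both sides were optimised there. Every other level is a single point on those structures.

My questions are these. How high is the barrier for this step? What does leaving out the dispersion term in the name do to the number? What does the other named level do to it? And what does the step cost between its two ends?

I take the shifts, one level after the other. For the level whose name is the closest relative, in electronic energy in the gas phase, the change from B3LYP-D3(BJ)/def2-SVP to B3LYP/def2-SVP//B3LYP-D3(BJ)/def2-SVP moves the barrier, counted from the minimum at the reactant end of the path, by 0.3 kcal/mol, which counts as about the same. I write that down. For the remaining level, in electronic energy in the gas phase, the change from B3LYP-D3(BJ)/def2-SVP to ωB97M-V/def2-TZVP//B3LYP-D3(BJ)/def2-SVP raises the barrier, counted from the minimum at the reactant end of the path, by 2.7 kcal/mol. I write that down too.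

Next the barriers themselves, in the same order of levels. For the ring opening, with the saddle point and the minima on both sides kept as optimised at B3LYP-D3(BJ)/def2-SVP, the barrier in electronic energy above the minimum at the reactant end of the path in the gas phase comes to 45.4 kcal/mol at B3LYP-D3(BJ)/def2-SVP, 45.7 kcal/mol at B3LYP/def2-SVP and 48.1 kcal/mol at ωB97M-V/def2-TZVP.

Then the reaction energies, kept apart from the barriers. The geometry's own level yields an 11.9 kcal/mol reaction energy in electronic energy between the minima at the two ends of the path at B3LYP-D3(BJ)/def2-SVP in the gas phase. The second level in my order has a 10.3 kcal/mol reaction energy in electronic energy between the minima at the two ends of the path at B3LYP/def2-SVP//B3LYP-D3(BJ)/def2-SVP in the gas phase. The third one comes out with an 11.9 kcal/mol reaction energy in electronic energy between the minima at the two ends of the path at ωB97M-V/def2-TZVP//B3LYP-D3(BJ)/def2-SVP in the gas phase.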